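`CC(C)(C)[C@@H:8]1[C:6](=O)[CH:5]=[C:9]1Cl`

Notes to self, one ring opening. Start with the ring as drawn: four carbons, with a tert-butyl group and a hydrogen on C8, a chlorine on C9, a carbonyl oxygen on C6 and a lone hydrogen on C5. The reacting atoms are the whole ring.

The step: `CC(C)(C)[C@@H:8]1[C:6](=O)[CH:5]=[C:9]1Cl>>CC(C)(C)/[CH:8]=[C:9](/Cl)[CH:5]=[C:6]=O`.

The step drawn here, read from left to right, is an electrocyclic ring opening of a cyclobutenone to a vinylketene.

Reading the two sides against each other, C6-C8 breaks. C5-C9 drops to a single bond, while C6-C5 and C9-C8 rise to double bonds. C6 keeps its oxygen, so it becomes the central carbon of the ketene. On the open side, the tert-butyl group and the chlorine stand on the new double bond.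

Before any numbers, what one would expect from the structures. The forecaster pictured the tert-butyl group on C8 turning inward toward the ketene arm. That rotation should be the disfavoured direction, and the barrier should lie above that of a simple cyclobutenone opening. The forecaster judged that the chlorine on C9 would open no cheaper path. For the end point, the forecaster reasoned that opening the ring should pay back energy, while the lost carbon-carbon single bond and the change from ketone to ketene should cost energy. The forecaster concluded that the product should lie above the reactant, with the inward tert-butyl group adding to the cost.

Now the height of the climb. From here on, what follows is electronic energy at ωB97M-V/def2-TZVP on geometries from B3LYP-D3(BJ)/def2-SVP in the gas phase wherever nothing else is named, with each barrier counted from the reactant at its lowest located minimum. For the bare saddle point the calculation finds a barrier in electronic energy above the reactant at its lowest located minimum at ωB97M-V/def2-TZVP//B3LYP-D3(BJ)/def2-SVP in the gas phase that comes to 31.6 kcal/mol.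

The blind forecast of 33.0 kcal/mol for the barrier in electronic energy above the reactant at its lowest located minimum at ωB97M-V/def2-TZVP//B3LYP-D3(BJ)/def2-SVP in the gas phase lies 1.4 kcal/mol over the calculated value and counts as a hit.

Same saddle point, other kinds of energy. Zero-point energy brings a barrier in electronic energy with zero-point energy above the reactant at its lowest located minimum at ωB97M-V/def2-TZVP//B3LYP-D3(BJ)/def2-SVP in the gas phase that comes to 29.9 kcal/mol.

The enthalpy of activation is the enthalpy of the saddle point minus that of the reactant.

Here that quantity appears as a barrier in enthalpy above the reactant at its lowest located minimum at ωB97M-V/def2-TZVP//B3LYP-D3(BJ)/def2-SVP in the gas phase that comes to 29.9 kcal/mol. Moving to free energy, the harmonic treatment yields a barrier in free energy (harmonic, 1 atm) above the reactant at its lowest located minimum at ωB97M-V/def2-TZVP//B3LYP-D3(BJ)/def2-SVP in the gas phase that comes to 29.7 kcal/mol. Changing its standard state yields a barrier in free energy (harmonic, 1 M) above the reactant at its lowest located minimum at ωB97M-V/def2-TZVP//B3LYP-D3(BJ)/def2-SVP in the gas phase that comes to 29.7 kcal/mol. Treating the low modes after Grimme, the pair reads as a barrier in free energy (low modes after Grimme, 1 atm) above the reactant at its lowest located minimum at ωB97M-V/def2-TZVP//B3LYP-D3(BJ)/def2-SVP in the gas phase that comes to 29.8 kcal/mol and a barrier in free energy (low modes after Grimme, 1 M) above the reactant at its lowest located minimum at ωB97M-V/def2-TZVP//B3LYP-D3(BJ)/def2-SVP in the gas phase that comes to 29.8 kcal/mol.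

Remaining question: where does the step end? The path closes with a 5.2 kcal/mol reaction energy in electronic energy between the minima at the two ends of the path at ωB97M-V/def2-TZVP//B3LYP-D3(BJ)/def2-SVP in the gas phase. The geometry method assigns a 4.2 kcal/mol reaction energy in electronic energy between the minima at the two ends of the path at B3LYP-D3(BJ)/def2-SVP in the gas phase. The calculation also reports a 3.2 kcal/mol reaction energy in electronic energy between the separate, relaxed molecules of the two sides at ωB97M-V/def2-TZVP//B3LYP-D3(BJ)/def2-SVP in the gas phase.

The blind forecast of 8.0 kcal/mol for the reaction energy in electronic energy between the separate, relaxed molecules of the two sides at ωB97M-V/def2-TZVP//B3LYP-D3(BJ)/def2-SVP in the gas phase lies 4.8 kcal/mol over the calculated value.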